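Take a look at the step on the board today: `COC(=O)[C:8]1=[C:1](c2ccc(Cl)cc2)[CH2:4][C:6](=[O:3])[CH2:5]1>>COC(=O)[C:8]([C:1](c1ccc(Cl)cc1)=[CH2:4])=[CH2:5].[C-:6]#[O+:3]`.

The forecaster's first thought on seeing these structures was of the electrons: those of the two ring bonds to the carbonyl carbon C6 should slide into new double bonds, one from C4 to C1 and one from C5 to C8.

The step drawn here, read from left to right, is a cheletropic loss of carbon monoxide from a cyclic ketone to a diene.

Read the drawing with me before we go on. The ring has five atoms: C8, C1, C4, C6 and C5. C6 carries the carbonyl oxygen O3, C1 carries the chlorophenyl group, and C8 carries the methyl ester. C4 and C5 are the two methylene ends, each joined to C6. On the right of the arrow, C4-C6 and C5-C6 are gone, C6 and O3 stand alone as carbon monoxide, and the open chain is a diene. C4-C1 rises to a double bond, C8-C5 rises to a double bond, C6-O3 rises to a triple bond, and C1-C8 drops to a single bond.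

How would you price such a step from the drawing alone? The forecaster reasoned that the step would break two carbon-carbon sigma bonds. It reasoned that the new pi bonds would repay only part of that cost. It thought that the ester and the aryl conjugation in the diene would ease the barrier slightly, so it reasoned that the barrier should sit slightly below the figure for an unsubstituted ring.

And the look of the transition state? The forecaster reasoned that the step should be uphill, so the transition state should not be early. The forecaster concluded that the transition state should be central rather than late.

Now the two bonds to C6, which have different neighbours: C4 sits next to the aryl-bearing C1, and C5 sits next to the ester-bearing C8. The forecaster expected the aryl group to support C4 more strongly than the ester would support C5. It therefore expected C4-C6 to be the longer of the two at the transition state.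

Let us turn to the calculation, beginning with the bonds that break. The optimised ring has C4-C6 at 1.53 Å at the reactant end of the path and C5-C6 at 1.53 Å. Stretch the first of these to the saddle point and you reach C4-C6 at 2.18 Å at the transition state. The forecast of 2.25 Å for C4-C6 was 0.07 Å too long, which counts as a hit. Its partner comes in with C5-C6 at 2.09 Å. The forecast of 2.10 Å for C5-C6 was 0.01 Å too long, which counts as a hit. Set side by side, C5-C6 at the transition state, 2.09 Å, is shorter than C4-C6, 2.18 Å.

What motion carries the molecule over the top? The path has a single stage, and the saddle point has a single imaginary frequency of 477i cm-1. Of the stretching of the two breaking bonds in the imaginary mode, C4-C6 makes up 43%.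

How high is that saddle point? The level is PBE0-D3(BJ)/def2-SVP//B3LYP-D3(BJ)/def2-SVP in the gas phase and the energies are given in electronic energy, unless something else is named; a barrier is counted from the minimum at the reactant end of the path. The climb comes out as a barrier of 61.4 kcal/mol in electronic energy above the minimum at the reactant end of the path at PBE0-D3(BJ)/def2-SVP//B3LYP-D3(BJ)/def2-SVP in the gas phase. The blind forecast of 50.0 kcal/mol for the barrier in electronic energy above the minimum at the reactant end of the path at PBE0-D3(BJ)/def2-SVP//B3LYP-D3(BJ)/def2-SVP in the gas phase was 11.4 kcal/mol too low. For the step from end to end, next comes a 39.4 kcal/mol reaction energy in electronic energy between the minima at the two ends of the path at PBE0-D3(BJ)/def2-SVP//B3LYP-D3(BJ)/def2-SVP in the gas phase.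

What happens to the electrons on the way up? The charges are IAO charges and the bond orders are of Wiberg's kind, in the IAO basis, at B3LYP-D3(BJ)/def2-SVP. At the carbonyl carbon, compare C6 with a charge of 0.39 e at the reactant end of the path with C6 with a charge of 0.22 e at the transition state. At one methylene end, compare C4 with a charge of -0.30 e at the reactant end of the path with C4 with a charge of -0.28 e at the transition state. At the other, compare C5 with a charge of -0.30 e at the reactant end of the path with C5 with a charge of -0.24 e at the transition state.

Finally, how far have the bonds travelled? The two ring bonds to C6 stand at a bond order of 0.37 for C4-C6 and a bond order of 0.42 for C5-C6. Around the rest of the ring you find a bond order of 1.43 for C4-C1, a bond order of 1.38 for C8-C5 and a bond order of 1.32 for C1-C8. The carbonyl fragment has a bond order of 2.28 for C6-O3. C4-C6 stands at 62% of its change in bond order, and C5-C6 stands at 57% of its change in bond order. On average the two breaking bonds stand at 60% of their change in bond order. As to its position on the path, the blind forecast that the transition state would be central holds: this is a central transition state. On the same geometries the more reliable ωB97M-V/def2-TZVP gives this step a barrier of 54.9 kcal/mol and a reaction energy of +23.5 kcal/mol.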